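`Cl[C:4]([CH:1]=[CH2:8])=[CH2:3].N#C[C:6]#[C:5]C#N`

Two new carbon-carbon bonds have to be made in this step: C8-C6 forms and C3-C5 forms. They join the two methylene ends of the chlorinated diene `Cl[C:4]([CH:1]=[CH2:8])=[CH2:3]` to the two alkyne carbons of `N#C[C:6]#[C:5]C#N`, each of which carries a cyano group. The drawn structures show what the remaining bonds do. C8-C1 drops to a single bond and C4-C3 drops to a single bond, while C1-C4 rises to a double bond. C6-C5, a triple bond in the alkyne, is a double bond in the product `N#C[C:6]1=[C:5](C#N)[CH2:3][C:4](Cl)=[CH:1][CH2:8]1`. The chlorine stays on C4 and both cyano groups stay where they were, on C6 and C5. The product holds a ring of six carbon atoms with two double bonds in it. At the saddle point the reacting atoms C8, C1, C4, C3, C5 and C6 form a ring of six atoms.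

The saddle point and the minima on both sides were optimised at B3LYP-D3(BJ)/def2-SVP in the gas phase, and every other level is a single point on those structures. How high is the climb from the two free molecules to this saddle point, and how does the answer depend on the level that is asked? An energy needs a convention: barriers are counted from the separated molecules; unless something else is named they are given in electronic energy, in the gas phase, at B3LYP-D3(BJ)/def2-SVP. At the geometry's own level the calculation finds a 12.6 kcal/mol barrier in electronic energy above the separated molecules at B3LYP-D3(BJ)/def2-SVP in the gas phase. The product side follows with a reaction energy in electronic energy between the separate, relaxed molecules of the two sides at B3LYP-D3(BJ)/def2-SVP in the gas phase that comes to -67.0 kcal/mol.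

What does the triple-zeta basis set give with the name of the method kept? The single points yield a 13.9 kcal/mol barrier in electronic energy above the separated molecules at B3LYP-D3(BJ)/def2-TZVP//B3LYP-D3(BJ)/def2-SVP in the gas phase, and going from B3LYP-D3(BJ)/def2-SVP to B3LYP-D3(BJ)/def2-TZVP//B3LYP-D3(BJ)/def2-SVP, in electronic energy in the gas phase, raises the barrier, counted from the separated molecules, by 1.3 kcal/mol. For the whole step this level has a reaction energy in electronic energy between the separate, relaxed molecules of the two sides at B3LYP-D3(BJ)/def2-TZVP//B3LYP-D3(BJ)/def2-SVP in the gas phase that comes to -61.8 kcal/mol.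

Next in the series stands a 16.9 kcal/mol barrier in electronic energy above the separated molecules at M06-2X/def2-TZVP//B3LYP-D3(BJ)/def2-SVP in the gas phase. Against the starting value, going from B3LYP-D3(BJ)/def2-SVP to M06-2X/def2-TZVP//B3LYP-D3(BJ)/def2-SVP, in electronic energy in the gas phase, raises the barrier, counted from the separated molecules, by 4.3 kcal/mol. The same single points lead to a reaction energy in electronic energy between the separate, relaxed molecules of the two sides at M06-2X/def2-TZVP//B3LYP-D3(BJ)/def2-SVP in the gas phase that comes to -67.3 kcal/mol.

The remaining level returns a 17.8 kcal/mol barrier in electronic energy above the separated molecules at ωB97X-D/def2-TZVP//B3LYP-D3(BJ)/def2-SVP in the gas phase, with a reaction energy in electronic energy between the separate, relaxed molecules of the two sides at ωB97X-D/def2-TZVP//B3LYP-D3(BJ)/def2-SVP in the gas phase that comes to -70.2 kcal/mol. As for its shift, going from B3LYP-D3(BJ)/def2-SVP to ωB97X-D/def2-TZVP//B3LYP-D3(BJ)/def2-SVP, in electronic energy in the gas phase, raises the barrier, counted from the separated molecules, by 5.2 kcal/mol.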